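The bonds at issue in `c1cc(ccc1)-c1cccc(-c2c([CH:7]=[O:11])cccc2)c1.C1C[N:6](/[CH:10]=[CH:3]\C)[C@@H](C1)[C:5]([OH:2])=O>>c1(c(cccc1)[C@@H:7]([OH:11])[C@@H:3](C)/[CH:10]=[N+:6]1\CCC[C@H]1[C:5]([O-:2])=O)-c1cc(-c2ccccc2)ccc1` are C7-C3 and O11-H2, which form, and H2-O2, which breaks. C7 is the aldehyde carbon of the substrate and O11 its oxygen; C3 is the methyl-bearing carbon of the propanal proline enamine, and H2 is the acid hydrogen on O2 of its carboxyl group. Between the two sides of the equation, C10-C3 turns into a single bond, N6-C10 turns into a double bond, and O11-C7 falls to a single bond. The product as drawn carries a positive charge on N6 and a negative charge on O2 within one molecule, and a hydroxyl group at C7. Both C3 and C7 are stereocentres in the product as drawn.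

The change drawn is an addition of a proline enamine to an aldehyde.

How high is the barrier of this step? What becomes of that number when the kind of energy changes, and what becomes of it when the zero of the count changes?

In this discussion, counting starts at the separated molecules, in gas-phase electronic energy, unless noted. A neural network potential named OrbMol v2 gave both geometries and energies. For the saddle point of this step the calculation yields a 3.7 kcal/mol barrier above the separated molecules, in electronic energy. The path began from one initial conformer.

All the numbers that come next belong to this one saddle point; what differs between them is the convention of the count. The treatment of low modes after Grimme gives each vibration an entropy between that of a harmonic oscillator and that of a free rotor, closer to the rotor the softer the vibration, and keeps zero-point energy and enthalpy harmonic. The free-energy figure for the same saddle point is a 19.4 kcal/mol barrier above the separated molecules, in free energy (298 K and 1 atm, low modes after Grimme). The barrier counted from the separated molecules goes up by 15.7 kcal/mol as free energy takes the place of electronic energy.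

The count has a second zero as well, and the question is how the barrier reads from there. Here the saddle point stands at a 15.1 kcal/mol barrier above the complex of the two partners, in electronic energy. Counting from the partners' complex instead of the isolated molecules adds 11.4 kcal/mol to the electronic barrier. The same zero in free energy yields a 15.2 kcal/mol barrier above the two partners' complex, in free energy.

What of the product side? This step has a 2.1 kcal/mol reaction energy from the first minimum to the last (a count that starts at the reactant complex), in electronic energy. The potential imitates ωB97M-V with def2-TZVPD. To match DFT on steps of this kind, the energy of the saddle point was lowered by three tenths of a kcal/mol. Electronic energies hold no zero-point energy, and a hydrogen moves in this step.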